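You asked: when this allylboron compound meets the oxazole aldehyde, does the allyl group go over through a chair or through a boat, and how high is the barrier on each path?

Let us begin with what the drawings show. In `C1CO[B:5]([CH2:2][CH:7]=[CH2:3])O1` the boron atom B5 carries two oxygens, and the boron sits with them and two methylene carbons in a five-membered ring. The third group on B5 is the allyl group, attached through its methylene carbon C2. Next to C2 stands C7, and C7 carries a double bond to the terminal carbon C3. In `c1coc([CH:9]=[O:4])n1` the aldehyde carbon C9 carries the double bond to O4, one hydrogen, and the oxazole ring, joined at the ring carbon that lies between the ring oxygen and the ring nitrogen.

The overall change is `C1CO[B:5]([CH2:2][CH:7]=[CH2:3])O1.c1coc([CH:9]=[O:4])n1>>c1coc([C@H:9]([CH2:3][CH:7]=[CH2:2])[O:4][B:5]2OCCO2)n1`. C3-C9 forms and B5-O4 forms, while C2-B5 breaks. C7-C2 rises to a double bond, C3-C7 drops to a single bond, and O4-C9 drops to a single bond. The allyl group arrives at C9 through its other end, C3, and the product `[CH2:2]=[CH:7][CH2:3][C@H:9]([O:4][B:5]1OCCO1)c1ncco1` has boron on O4. The reacting atoms form a ring of six atoms at the transition state: B5, C2, C7, C3, C9 and O4.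

Here lies the fork. The two paths make and break the same bonds and end at the same product; they go by the names chair and boat, after the shape of that ring at the transition state.

A forecaster who saw no numbers guessed at the outcome from the structures. The forecaster reasoned that the chair would stagger all substituents and align the forming bonds well. The forecaster argued that the boat would eclipse the hydrogens on C2 and C3 with those on the ring partners. It reasoned that the boat would also push the aldehyde hydrogen or the oxazole ring into a flagpole-like position. The forecaster judged that the unsubstituted allyl unit and the compact boron ring would bring the two shapes somewhat closer. The forecaster expected that the chair would lie below the boat, and it guessed one definite size for the gap.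

Barriers are counted from the separated molecules; unless something else is named they are given in electronic energy, in the gas phase, at ωB97M-V/def2-TZVP//B3LYP-D3(BJ)/def2-SVP. On the order of the two paths, the blind forecast that the chair path would have the lower barrier holds: the barrier in electronic energy above the separated molecules at ωB97M-V/def2-TZVP//B3LYP-D3(BJ)/def2-SVP in the gas phase on the boat path, 11.0 kcal/mol, is higher than that on the chair path, 4.3 kcal/mol. The blind forecast of 3.0 kcal/mol for the gap by which the chair path would lie below the other, both barriers taken in electronic energy above the separated molecules at ωB97M-V/def2-TZVP//B3LYP-D3(BJ)/def2-SVP in the gas phase, came out 3.7 kcal/mol too small. The chair path is favoured over the boat path, of the paths computed: the barrier in electronic energy above the separated molecules at ωB97M-V/def2-TZVP//B3LYP-D3(BJ)/def2-SVP in the gas phase of the chair path lies 6.7 kcal/mol below that of the boat path.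

Both paths lead to one product, and their reaction energies can be set beside each other. The reaction energy in electronic energy between the separate, relaxed molecules of the two sides at ωB97M-V/def2-TZVP//B3LYP-D3(BJ)/def2-SVP in the gas phase on the boat path, -42.1 kcal/mol, and that on the chair path, -42.5 kcal/mol, are about the same.

Now step inside the two transition states and look at the bonds. By bond order is meant the Wiberg bond order in the IAO basis, at B3LYP-D3(BJ)/def2-SVP. Begin with the chair, and ask how C3-C9, B5-O4 and C2-B5 stand relative to each other. B5-O4 is further along than C2-B5 at the chair transition state, and at the chair transition state, B5-O4 is further along than C3-C9.

Put the same question to the boat. B5-O4 is further along than C3-C9 at the boat transition state, and at the boat transition state, B5-O4 is further along than C2-B5. On the two remaining bonds, C2-B5 and C3-C9 are about equally far along at the boat transition state.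

Now set the two shapes side by side, one bond at a time. For the bond from the aldehyde oxygen to boron, the share of its change in bond order that B5-O4 has made at the boat transition state, 68%, is larger than that at the chair transition state, 61%. For the bond that is leaving boron, the share of its change in bond order that C2-B5 has made at the chair transition state, 30%, is smaller than that at the boat transition state, 39%. Across all three bonds, the mean share of their change in bond order that the three forming and breaking bonds have made at the boat transition state, 47%, is larger than that at the chair transition state, 41%. The two paths are about the same in the share of its change in bond order that C3-C9 has made and the synchronicity, all at the transition state. As for the place on the path, the transition state is central in both paths.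

One last pair of barriers remains, taken from the level used for the geometries. The barrier in electronic energy above the separated molecules at B3LYP-D3(BJ)/def2-SVP in the gas phase on the chair path, -1.7 kcal/mol, is lower than that on the boat path, 4.1 kcal/mol.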